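A: How high is the barrier for this step?

B: Let us read the drawing first. `[Pd:5]<-1([Br:1])(<-[CH2:3]=[CH:4]1C(OC)=O)([c:6]1c(cccc1)COC(=O)CC[C@H]1NC(=O)CC1)<-[P:2](C1CCCCC1)(C1CCCCC1)C1CCCCC1>>[Pd:5]<-12(<-[P:2](C3CCCCC3)(C3CCCCC3)C3CCCCC3)(<-[cH]3[c:6]1([CH2:3][C@@H:4]2C(OC)=O)c(COC(CC[C@H]1NC(=O)CC1)=O)ccc3)[Br:1]`. Behind energies and geometries stands OrbMol v2, a neural network potential.

A: What sits on the metal?

B: In the starting complex Pd5 carries tricyclohexylphosphine and bromide. Pd5 also carries a benzene ring through C6 and, side-on, the alkene C3-C4, where C3 is a terminal methylene and C4 bears a methyl ester. The ring carbon next to C6 bears a methylene group whose oxygen opens an ester, and from that ester a chain leads to a lactam ring with one stereocentre.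

A: Which bonds change?

B: The drawing shows an insertion of an alkene into a bond between palladium and an aryl carbon. As drawn, C6-C3 forms, Pd5-C3 breaks and Pd5-C6 loosens. Just this step of the cycle was computed. At the start the alkene already lies near the plane of the other ligands, and the cost of turning it from an upright form is not counted. At the start C6 stands across Pd5 from Br1, at the end C4 from P2, and no rearranged form was calculated.

A: What did the forecast make of all this?

B: The forecaster was given the drawing, the kind of step, the method and a note on the starting form, but no number. The forecaster judged the complex ready to insert with no prior rearrangement, once the alkene had rotated a little and tilted C3 towards C6. It took the ester on C4 to make the alkene a good acceptor, sending the aryl group to the unsubstituted, less hindered end and leaving the metal on C4, and it counted this polarisation as lowering the barrier. Against that it set a neutral complex with a strongly donating bromide, whose metal was less electrophilic than a charged analogue. It reasoned that the ortho substituent added some crowding yet helped turn the ring perpendicular to the plane, which suited migration, and it expected little direct effect from the remote lactam chain. From these reasons it settled on a moderate barrier. It saw a carbon-carbon sigma bond replacing the alkene pi bond, with the vacant site partly filled by the aryl ring, and called the step clearly downhill. At the saddle point it pictured C3 well on its way to C6, with the bond from the metal to C6 only modestly stretched.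

A: And the energies from the calculation?

B: OrbMol v2 imitates ωB97M-V/def2-TZVPD; a small network taught at that level on similar steps corrected the electronic energies.

A: Counted from where?

B: Numbers mean gas-phase electronic energy, measured from the starting form. This step has an activation barrier of 10.9 kcal/mol. One starting conformer lies behind the barrier. On the barrier the forecaster offered 16.0 kcal/mol, which is 5.1 kcal/mol too high. The second minimum sits 11.9 kcal/mol below the first, and the reverse direction has a barrier of 22.8 kcal/mol for the way back. The guess of -13.0 kcal/mol for end minus start lay 1.1 kcal/mol too low.

A: What does the transition state look like?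

B: C6-C3 stands at 2.00 Å at the transition state, against 2.70 Å in the first minimum and 1.52 Å in the second minimum. On C6-C3 in the transition state the forecaster gave 2.03 Å, which is 0.03 Å too long. Pd5-C6 is 2.03 Å in the first minimum and 2.13 Å at the saddle. For Pd5-C6 in the transition state the guess, 2.13 Å, equals what was computed. At the saddle point Pd5-C3 reads 2.35 Å; it is 2.40 Å in the first minimum and 2.68 Å in the second minimum. C4-C3 comes to 1.42 Å in the transition state, against 1.35 Å in the first minimum and 1.52 Å in the second minimum. Pd5-C4 runs from 2.14 Å in the transition structure to 2.05 Å in the second minimum.

A: What about the other ligands?

B: Pd5-P2 is 2.32 Å in the first minimum, 2.36 Å in the transition structure and 2.44 Å in the second minimum. Pd5-Br1 is 2.49 Å in the transition structure, against 2.55 Å in the first minimum and 2.45 Å in the second minimum.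

A: Where does the aryl ring finish?

B: The ring that moved stays on Pd5 at the end, side-on through C6 and its neighbour.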